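Take a look at the two molecules on the board before anything else. The first is `CCO[C:1]1=[CH:3]C(=O)CCC1`, a six-membered ring with one double bond, between C1 and C3. C1 carries the ethoxy group through its oxygen and is also bonded to a ring methylene. C3 carries one hydrogen and sits next to the ring ketone carbon. The second molecule is `Br[C:8]#[N+:5][O-:9]`: bromine sits on C8, C8 is joined to N5 by a triple bond, and N5 carries O9. N5 has the formal positive charge and O9 the formal negative charge.

What can these two do? Each has two reacting ends, C8 and O9 on one side, C1 and C3 on the other, and there are two ways to pair them. On path 2, C8-C3 forms and O9-C1 forms, as drawn: `Br[C:8]#[N+:5][O-:9].CCO[C:1]1=[CH:3]C(=O)CCC1>>CCO[C@@:1]12CCCC(=O)[C@@H:3]1[C:8](Br)=[N:5][O:9]2`. The carbon with the bromine ends up on the ring carbon next to the ketone, and C1 ends up bearing both the ethoxy oxygen and O9. On path 1 the pairing is swapped: C8-C1 forms and O9-C3 forms, and the product is `CCO[C@@:1]12CCCC(=O)[C@@H:3]1[O:9][N:5]=[C:8]2Br`. Here O9 ends up on the carbon next to the ketone, and C8 with its bromine ends up on the carbon that holds the ethoxy group. On both paths C1-C3 drops to a single bond, and in both products C8 and N5 stand joined by a double bond. On both, the reacting atoms form a ring of five atoms at the transition state.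

Which pairing would you bet on from the structures alone? Here is how a forecaster argued without any numbers. The forecaster reasoned that the ethoxy oxygen would push electron density onto C3. It reasoned that C1 would be the positively polarised end of the double bond. It thought that C8 would be the electrophilic end of the dipole and that O9 would be the nucleophilic end. The forecaster argued that this charge matching would pair C8 with C3 and O9 with C1. It judged that the small oxygen end should reach the substituted C1 at little cost, while C8 with its bromine would have to approach C1 against the ethoxy group. The forecaster expected that path 2 would have the lower barrier and that the gap would be clear rather than marginal.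

Now the energies, and you need their setting. The setting, unless another is named: electronic energy, ωB97M-V/def2-TZVP//B3LYP-D3(BJ)/def2-SVP, the gas phase, with a barrier measured from the separated molecules. As to the order of the two barriers, the blind forecast that path 2 would have the lower barrier holds: the barrier in electronic energy above the separated molecules at ωB97M-V/def2-TZVP//B3LYP-D3(BJ)/def2-SVP in the gas phase on path 2, 10.2 kcal/mol, is lower than that on path 1, 19.4 kcal/mol. The blind forecast of 3.5 kcal/mol for the gap by which path 2 would lie below the other, both barriers taken in electronic energy above the separated molecules at ωB97M-V/def2-TZVP//B3LYP-D3(BJ)/def2-SVP in the gas phase, came out 5.7 kcal/mol too small. Path 2 is favoured over path 1, of the paths computed, and the barrier in electronic energy above the separated molecules at ωB97M-V/def2-TZVP//B3LYP-D3(BJ)/def2-SVP in the gas phase of path 1 lies 9.2 kcal/mol above that of path 2. There is a second pair of barriers to look at, and the barrier in electronic energy above the separated molecules at B3LYP-D3(BJ)/def2-SVP in the gas phase on path 2, 5.0 kcal/mol, is lower than that on path 1, 13.7 kcal/mol. The products differ as well, and the reaction energy in electronic energy between the separate, relaxed molecules of the two sides at ωB97M-V/def2-TZVP//B3LYP-D3(BJ)/def2-SVP in the gas phase on path 2, -51.6 kcal/mol, is lower than that on path 1, -42.8 kcal/mol.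

What do the two transition states look like? For bonds and charges you need one more convention: by bond order is meant the Wiberg bond order in the IAO basis, by charge the IAO charge, at B3LYP-D3(BJ)/def2-SVP. The transition state is early in both paths. How far have the new bonds come? On average the two forming bonds stand at 21% of their change in bond order at the transition state of path 2, and on average the two forming bonds stand at 31% of their change in bond order at the transition state of path 1. And the balance between the two forming bonds of each path? Here the synchronicity at the transition state of path 2, 0.76, is smaller than that at the transition state of path 1, 0.85.

Then the charges at each saddle point. Begin with the carbon that bears bromine: the charge on C8 at the transition state of path 1, -0.14 e, is more negative than that at the transition state of path 2, -0.10 e. On path 2 the two carbons of the double bond, C3 and then C1, carry a charge of -0.26 e on C3 at the transition state of path 2 and a charge of 0.27 e on C1. On path 1 the same two atoms, in the same sequence, carry a charge of -0.20 e on C3 at the transition state of path 1 and a charge of 0.22 e on C1. The remaining atom is the oxygen: the charge on O9 at the transition state of path 2, -0.38 e, is more negative than that at the transition state of path 1, -0.28 e.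

Does the charge on O9 at the transition state go along with the barrier?

In this pair the lower barrier in electronic energy above the separated molecules at ωB97M-V/def2-TZVP//B3LYP-D3(BJ)/def2-SVP in the gas phase goes with the more negative charge on O9 at the transition state.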